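`O=[N+]([O-])[C@@H]1[C@H](C2CC2)[C@@H:7]2[CH:9]=[CH:4][C@H:3]1[C:6](=O)[O:1]2`

C3-C6 and C7-O1 are the two bonds that have to break in `O=[N+]([O-])[C@@H]1[C@H](C2CC2)[C@@H:7]2[CH:9]=[CH:4][C@H:3]1[C:6](=O)[O:1]2>>O=[C:6]=[O:1].O=[N+]([O-])[C@@H]1[C@H](C2CC2)[CH:7]=[CH:9][CH:4]=[CH:3]1`. The step drawn here, read from left to right, is a retro-Diels-Alder loss of carbon dioxide from the bicyclic adduct of a 2-pyrone and an alkene.

The reactant is a bicycle with two bridgehead carbons, C3 and C7, each bearing one hydrogen. Three bridges join them. One is the alkene bridge of C4 and C9, with C4 bonded to C3 and C9 bonded to C7. One is the ester bridge: C3 carries the carbonyl carbon C6, C6 carries its carbonyl oxygen and O1, and O1 is bonded to C7. The third bridge is two saturated carbons, each with one hydrogen: the one on C3 bears the nitro group, the one on C7 bears the cyclopropyl group. With C3-C6 and C7-O1 broken, C6 and O1 leave the bicycle as carbon dioxide, where C6 still holds its carbonyl oxygen and O1-C6 rises to a double bond. What remains is a six-membered carbon ring, a cyclohexadiene. C3-C4 rises to a double bond, C9-C7 rises to a double bond, and C4-C9 drops to a single bond. The new diene runs C3, C4, C9, C7, and each of these four atoms bears one hydrogen.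

One level throughout, B3LYP-D3(BJ)/def2-SVP, gas phase, geometries and harmonic frequencies included; in this class one molecule passes through the saddle point; each barrier is taken from the reactant at its lowest located minimum. The energy that vibrations keep at absolute zero, the zero-point energy, differs between starting point and saddle point: that difference is added to the electronic barrier. A correction of -2.5 kcal/mol leads from this step's barrier of 30.7 kcal/mol in electronic energy to 28.2 kcal/mol with zero-point energy. In the 413 steps counted for this class the median correction is -2.6 kcal/mol, four in five from -2.7 kcal/mol to -2.4 kcal/mol; this step's correction lies inside that range. For a further step of the class: its electronic barrier less 2.6 kcal/mol, margin 0.2 kcal/mol: enough in at least four of five counted steps. Tried on this step: 30.7 kcal/mol with 2.6 kcal/mol taken off comes to 28.1 kcal/mol; the calculation gives 28.2 kcal/mol: 0.1 kcal/mol off, inside the margin.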